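In `O=[C:7]=[CH:8]F.CC(C)[CH:1]=[C:9]=O>>CC(C)[C@H:1]1[C:7](=O)[C@@H:8](F)[C:9]1=O`, a fluorine atom and a hydrogen sit on C8, and an isopropyl group and a hydrogen sit on C1. As drawn, from left to right, this step is a [2+2] cycloaddition of two ketenes to a cyclobutane-1,3-dione.

What are the two molecules? `O=[C:7]=[CH:8]F` is fluoroketene. Its C8 is doubly bonded to C7, and C7 carries a doubly bonded oxygen and no other substituent. `CC(C)[CH:1]=[C:9]=O` is isopropylketene, and it is built the same way: C1 is doubly bonded to C9, and C9 carries a doubly bonded oxygen and no other substituent. The isopropyl group joins C1 through its central carbon, which bears two methyl groups and a hydrogen.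

Which atoms join? Two bonds form, and each links the substituted end of one ketene to the oxygen-bearing carbon of the other. C8-C9 forms between the fluorine-bearing carbon and the central carbon of isopropylketene. C7-C1 forms between the central carbon of fluoroketene and the carbon that bears the isopropyl group. C7 and C9 stay unbonded to each other, as do C1 and C8.

What becomes of the double bonds? C8-C7 drops to a single bond, and C1-C9 drops to a single bond. The carbon-oxygen double bonds at C7 and C9 stand on both sides of the arrow.

What is new in the product? `CC(C)[C@H:1]1[C:7](=O)[C@@H:8](F)[C:9]1=O` holds a new four-membered ring of carbon atoms. C1, C7, C8 and C9 run around it in that order, so the two ketone carbons C7 and C9 face each other across the ring. C1 now bears the isopropyl group and a hydrogen between two ring bonds, and C8 bears the fluorine and a hydrogen in the same way.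

Geometries from B3LYP-D3(BJ)/def2-SVP; on them electronic energies in the gas phase, barriers from the complex of the two partners. Counted from the separated molecules this step's barrier at B3LYP-D3(BJ)/def2-SVP is 0.2 kcal/mol: the two first bind to a complex 4.5 kcal/mol below them, and it is from that complex that the climb to the saddle point starts; so the barriers here count from it. The depth of the complex is no sharp number here: in a double-zeta basis close partners borrow each other's basis functions, and that lowers both the complex and the transition state by a few kcal/mol against the separated molecules. At B3LYP-D3(BJ)/def2-SVP this step's barrier is 4.7 kcal/mol, at ωB97M-V/def2-TZVP 6.9 kcal/mol: a move by +2.2 kcal/mol. The class's own record, 102 steps computed alike: a median move of +2.5 kcal/mol, eight of ten from +1.8 kcal/mol to +3.6 kcal/mol: this step lies inside that span. For a next step of this class computed alike: add the class's median to the barrier at B3LYP-D3(BJ)/def2-SVP and allow for 1.1 kcal/mol: in eight of ten or more of these steps the sum lay that near the barrier at ωB97M-V/def2-TZVP. This step's own sum, 7.2 kcal/mol, misses its barrier at ωB97M-V/def2-TZVP by 0.3 kcal/mol: within the allowance; without the median added the miss is 2.2 kcal/mol; this step is one of the 102 steps counted.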